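Read off the drawing, the reaction `c1ccc([N+:6](=[CH2:3])[O-:8])cc1.C1CC[C:7](=[S:5])C1>>c1ccc([N:6]2[CH2:3][S:5][C:7]3(CCCC3)[O:8]2)cc1` carries a phenyl group on N6, two hydrogens on C3, and at C7 the two flanking carbons of a saturated carbocycle. As drawn, from left to right, this step is a 1,3-dipolar cycloaddition of a nitrone to a thiocarbonyl group. Two separate molecules stand on the left side. The first, `[CH2:3]=[N+:6]([O-:8])c1ccccc1`, is the nitrone: N6 bears a formal positive charge and a double bond to the methylene carbon C3, and O8 bears a formal negative charge. The second, `[S:5]=[C:7]1CCCC1`, is cyclopentanethione, with S5 joined by a double bond to C7. Its ring consists of five carbon atoms, all of them saturated but the thiocarbonyl carbon. The right side holds one molecule, `c1ccc([N:6]2[CH2:3][S:5][C:7]3(CCCC3)[O:8]2)cc1`, and its drawing carries no formal charge. Two bonds are new there. C3-S5 forms between the methylene carbon of the nitrone and the sulfur of the thiocarbonyl group, and O8-C7 forms between the nitrone oxygen and the thiocarbonyl carbon. C3-N6 drops to a single bond, and S5-C7 drops to a single bond. The new heterocycle has five members, three of them heteroatoms: nitrogen, sulfur and oxygen. The carbon C7 is a spiro centre, shared by that heterocycle and the carbocycle, and it bears no hydrogen. Throughout this class two molecules become one; each reaction energy is the difference between the separate, relaxed molecules of the two sides: what the product side has, less what the reactant side has; the geometries, the harmonic frequencies and the energies all come from one level, B3LYP-D3(BJ)/def2-SVP in the gas phase. This step's reaction energy is -30.9 kcal/mol in electronic energy and -27.5 kcal/mol with zero-point energy: a correction of +3.4 kcal/mol. The correction is a change in zero-point energy, the energy that every vibration keeps even at absolute zero: where two molecules join, part of their translation and rotation turns into new vibrations, which add to the product side's zero-point energy. Over 30,156 computed steps of every class in which two molecules become one (up to 28 non-hydrogen atoms), the median correction is +4.5 kcal/mol, four in five from +3.4 kcal/mol to +5.6 kcal/mol; for a similar step of a class not counted here the rule by the count of molecules says: add 4.5 kcal/mol to its electronic reaction energy; margin 1.1 kcal/mol. That count is mostly of cycloadditions, though, and a whole class of any kind can lie outside its margin. Counting this class alone, 48 steps give a median correction of +3.4 kcal/mol, four in five between +2.8 kcal/mol and +4.0 kcal/mol; this step's own correction lies inside that range. The class's rule gives a further step's reaction energy with zero-point energy as its electronic reaction energy plus 3.4 kcal/mol, and its margin is 0.6 kcal/mol (how far that range reaches from its median: at least four in five of the counted steps stay within that margin); neither margin says how accurate a reaction energy is at this level: each measures the spread of the correction. The rule by the count of molecules, worked on this step, gives -26.4 kcal/mol where the calculation has -27.5 kcal/mol: 1.1 kcal/mol apart, inside that rule's margin of 1.1 kcal/mol. With the class's median, -30.9 kcal/mol plus 3.4 kcal/mol, the estimate for this step, -27.5 kcal/mol, meets the computed value to the tenth; of the two the class's rule lands nearer.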